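`CC[CH:1]=[N+:3]=[N-:6].C[C:7](C)=[N:4]CC#N`

You are looking for five bonds in this reaction: C1-C7 and N6-N4, which are new, and C1-N3, C7-N4 and N3-N6, which are already drawn on the left: `CC[CH:1]=[N+:3]=[N-:6].C[C:7](C)=[N:4]CC#N>>CC[C@@H:1]1[N:3]=[N:6][N:4](CC#N)[C:7]1(C)C`. As drawn, from left to right, this step is a 1,3-dipolar cycloaddition of a diazo compound to an imine.

What is the left-hand molecule? Its chain runs from C1 through N3 to N6. C1 carries one hydrogen and an ethyl group and is double-bonded to N3. N3 bears a formal positive charge and is also double-bonded to the terminal N6, which bears a formal negative charge. And its partner? There, C7 carries two methyl groups and is double-bonded to N4, while N4 carries a methylene group with a cyano group on it. This partner has no formal charges.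

Which atoms meet? C1 of the diazo compound joins C7 of the imine, so C1-C7 forms. N6 joins N4, so N6-N4 forms. C1-N3 drops to a single bond, and C7-N4 drops to a single bond. Does any bond break outright? No: every pair of atoms bonded on the left stays bonded on the right. N3-N6 is drawn as a double bond on both sides of the arrow, and the two formal charges are gone from the drawing.

At the saddle point, C1, N3, N6, N4 and C7 form a ring of five atoms.

What is new in the product? It holds a neutral five-membered ring with three nitrogens in a row. C1 is now a stereocentre, drawn with one configuration, and bears the ethyl group and its hydrogen. C7 now has four neighbours, and N4 has three single bonds.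

Geometries from B3LYP-D3(BJ)/def2-SVP; on them electronic energies in the gas phase, barriers from the separated molecules. The barrier of this step: 22.2 kcal/mol at B3LYP/def2-SVP; 11.7 kcal/mol at B3LYP-D3(BJ)/def2-SVP; the move, -10.5 kcal/mol. The 46 steps of its class computed alike show -8.5 kcal/mol in the median for that change, eight of ten between -10.2 kcal/mol and -6.5 kcal/mol: this step lies under the lower end of that span. For a next step of this class computed alike: add the class's median to the barrier at B3LYP/def2-SVP and allow for 2.0 kcal/mol: in eight of ten or more of these steps the sum lay that near the barrier at B3LYP-D3(BJ)/def2-SVP. For this step the sum is 13.7 kcal/mol and the barrier at B3LYP-D3(BJ)/def2-SVP 11.7 kcal/mol: 2.0 kcal/mol apart, within the allowance; the allowance is the longer of the span's two sides, so a step beyond the span's nearer end can still lie within the allowance; taken as it is, the barrier at B3LYP/def2-SVP misses that at B3LYP-D3(BJ)/def2-SVP by 10.5 kcal/mol; this step is itself among the 46 steps counted.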